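`CC(=O)[CH:6]=[N+:8]=[N-:9].O=S(=O)(c1ccc(Cl)cc1)[C:7]#[N:5]>>CC(=O)[C@@H:6]1[N:8]=[N:9][N:5]=[C:7]1S(=O)(=O)c1ccc(Cl)cc1`

`CC(=O)[CH:6]=[N+:8]=[N-:9].CS(=O)(=O)[C:7]#[N:5]>>CC(=O)[C@H:6]1[N:8]=[N:9][N:5]=[C:7]1S(C)(=O)=O`

One class holds both reactions shown: taken from left to right as drawn, either one is a 1,3-dipolar cycloaddition of a diazo compound to a cyano group.

Both reactions have the same diazo compound on the left-hand side: C6 carries one hydrogen and an acetyl group and is double-bonded to N8, and N8 is double-bonded to the terminal N9, with a positive formal charge on N8 and a negative one on N9. Its partner in each reaction is a sulfonyl compound with a cyano group: C7 is triple-bonded to N5 and singly bonded to sulfur. The right-hand side of each reaction is one neutral molecule with a ring of five atoms, in the sequence C6, N8, N9, N5, C7. Two bonds stand there that the left-hand side lacks: C6-C7 and N9-N5 are new bonds. No pair of atoms bonded on the left-hand side is parted on the right-hand side. C6-N8 drops to a single bond, C7-N5 is a double bond in place of a triple bond, and both formal charges are gone. The 4-chlorophenyl member has a 4-chlorophenyl group on the sulfur, and the methyl member has a methyl group there. That sulfur is bonded to C7 on both sides of each reaction, so the sulfur atom stands between the changed group and C7.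

Which member has the lower, that is the more negative, reaction energy is said only for differences above 1.0 kcal/mol; the four reaction energies are computed at B3LYP-D3(BJ)/def2-SVP for the gas phase; reactants and products keep the structures optimised at B3LYP-D3(BJ)/def2-SVP, where their harmonic frequencies are computed as well; either member's reaction energy is a difference between the separate, relaxed molecules of the two sides: right-hand side less left-hand side; in the free energies the temperature is 298.15 K and each molecule is an ideal gas at 1 atm; where two molecules become one, the free motion of two is traded for vibration in one, and the entropy so lost puts the reaction energy in free energy above the electronic one.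

The 4-chlorophenyl member has a reaction energy of -13.3 kcal/mol in electronic energy, the methyl member one of -14.4 kcal/mol: a difference of 1.1 kcal/mol, and the methyl member lies lower.

In free energy, 3.9 kcal/mol is computed as the reaction energy of the 4-chlorophenyl member, 2.9 kcal/mol as that of the methyl member: too close to call, the difference being 1.0 kcal/mol.

Run the methyl member's reaction forwards and the 4-chlorophenyl member's backwards, on paper: the energy of that exchange is the methyl member's reaction energy less the 4-chlorophenyl member's.

As the kind of energy changes, the 4-chlorophenyl member's reaction energy shifts by +17.2 kcal/mol, the methyl member's by +17.3 kcal/mol; with its sign, the difference is -1.1 kcal/mol before and -1.0 kcal/mol after the change, 0.1 kcal/mol apart.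

In this class, where 47 pairs of 39 reactions are counted, one reaction energy shifts by 17.2 kcal/mol and a pair's difference by 0.5 kcal/mol (median sizes); in eight pairs out of ten the difference changes by 1.3 kcal/mol at most; ranking is possible in electronic energy for 38 pairs: in free energy the ranking comes out the same in 29, opposite in none, too close to call in 9; this pair is part of that count.

Looking ahead to the next pair of this class, the difference in electronic energy serves as the estimate in free energy, to within 1.3 kcal/mol eight times out of ten; the lower member stays the lower in 29 of 38 pairs that can be ranked; single reaction energies are shifted at least twice as much, 17.2 kcal/mol against 0.5 kcal/mol in the median; the 1.3 kcal/mol reflects how the differences scatter, not how accurate the harmonic treatment is.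

In this pair the difference changes by 0.1 kcal/mol, within the rule's 1.3 kcal/mol; in electronic energy the lower reaction energy belongs to the methyl member; in free energy the call is too close.

How often such an estimate holds was counted on some computed cases of the class; for further cases it may hold less often.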